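`N=[C:7]=[N:2][C:8](N)(N)[CH2:1]O`

The ring of atoms in which the bonds of this step change has four members at the saddle point, C1, C8, N2 and C7, and the reaction as drawn is `N=[C:7]=[N:2][C:8](N)(N)[CH2:1]O>>[H]/N=[C:7](\[N:2]=[C:8](N)N)[CH2:1]O`. What changes in this step is this: a carbon-carbon bond forms, a carbon-carbon bond breaks, a carbon-nitrogen single bond becomes a double bond and a carbon-nitrogen double bond becomes a single bond; the class of this step holds steps that start from one molecule, taken from two public data sets and computed anew, that share one pattern of such changes with it. In the steps of one class the same bonds change and the same ones share an atom; the members have at most 10 non-hydrogen atoms. The reactant is a small open chain. At one end stands a nitrogen bearing one hydrogen, joined by a double bond to C7. C7 has a second double bond, to N2, and bears no hydrogen and no other group. N2 has a single bond to C8. C8 is a saturated carbon with four single bonds: two to amino groups, one to N2 and one to C1. C1 is a methylene carbon bearing a hydroxyl group. In this step C1-C8 breaks and C1-C7 forms. C8-N2 rises to a double bond and C7-N2 drops to a single bond. The product is again an open chain: C7 now bears the hydroxymethyl group beside its double bond to the hydrogen-bearing nitrogen, and C8 bears nitrogen alone, two amino groups and N2. In this class one molecule passes through the saddle point; its barriers here are measured from the minimum at the reactant end of the path, at B3LYP-D3(BJ)/def2-SVP, gas phase, on that level's own geometries and harmonic frequencies. To the electronic barrier is added the change in zero-point energy, the energy that a molecule's vibrations keep even at absolute zero. -1.8 kcal/mol: that is the correction of this step, whose barrier is 60.8 kcal/mol in electronic energy and 59.0 kcal/mol with zero-point energy. In the 139 steps counted for this class the median correction is -2.6 kcal/mol, four in five from -3.7 kcal/mol to -1.7 kcal/mol; this step's correction lies inside that range. An estimate for a further step of the class: its electronic barrier with 2.6 kcal/mol taken off, give or take 1.1 kcal/mol; at least four counted steps in five bear that out. On this step the rule predicts 58.2 kcal/mol, the calculation finds 59.0 kcal/mol, 0.8 kcal/mol away, inside the margin.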